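The reactant side is a single chain: an acetamidine unit, with its methyl group and its imine nitrogen carrying hydrogen, is joined through an amine nitrogen to an oxygen, and that oxygen to the nitrogen of a methylene imine. The labelled reaction is `[H]/N=C(/C)[NH:9][O:1][N:6]=C>>[H]/N=C(/C)[N@@H+:9]([N:6]=C)[O-:1]`. N9-N6 forms and O1-N6 breaks, which leaves the oxygen attached to one nitrogen alone.

Reactant end of the path, transition state, product end: in that order, the Wiberg orders (IAO basis, at B3LYP-D3(BJ)/def2-SVP) of the bonds that change: N9-N6 0.04, 0.57, 0.66; O1-N6 0.99, 0.47, 0.24.

N9-N6 joins the amine nitrogen of the amidine to the nitrogen of the methylene imine, two atoms that stand on either side of the oxygen in the reactant drawing. For this pair and for O1-N6, the link from oxygen to the imine nitrogen, the calculation finds that at the transition state N9-N6, which forms, has gone through 85% of its change in bond order, the most among the bonds that form or break, and O1-N6, which breaks, through 70%, the least.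

A synchronicity of 1 would mean that the bonds that form or break (N9-N6 and O1-N6) have all gone through the same share of their change in bond order at the transition state; it is 0.90.

Again reactant end, transition state, product end of the path: the labelled atoms' IAO charges, at B3LYP-D3(BJ)/def2-SVP, in e: N9 -0.17, 0.01, 0.18; N6 -0.10, -0.01, -0.26; O1 -0.19, -0.45, -0.54.

O1 is the bridging oxygen of the reactant and is drawn in the product as an oxide with a formal negative charge, bonded to N9 only. In the computed path, on the way to the transition state O1 has become more negative by 0.26 e: the largest such shift among the labelled atoms.

N9 is the nitrogen that carries a hydrogen and the amidine carbon; the product drawing gives it a formal positive charge. For this atom, on the way to the transition state N9 has become more positive by 0.18 e: the largest such shift among the labelled atoms.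

About half of the shift in charge on the labelled atoms is done by the transition state.

Passing the methylene imine nitrogen N6 from the oxygen to the neighbouring nitrogen has, in the calculation, a barrier of 75.7 kcal/mol in electronic energy above the minimum at the reactant end of the path at ωB97M-V/def2-TZVP//B3LYP-D3(BJ)/def2-SVP in the gas phase.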